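`C[N+:6](=[CH2:1])[C-:2](C#N)[CH:7]=[O:5]`

Reading this as someone who makes molecules, I start with what has to be made and broken: one new bond, C1-O5, has to be made, and no bond is drawn as broken outright in `C[N+:6](=[CH2:1])[C-:2](C#N)[CH:7]=[O:5]>>C[N:6]1[CH2:1][O:5][CH:7]=[C:2]1C#N`. Some of the bonds already there change in the drawing as well. N6-C1 drops to a single bond. C7-O5 drops to a single bond. C2-C7 rises to a double bond.

On the left, the methylene carbon C1 is double-bonded to N6, which carries a methyl group and the positive charge. C2 carries the negative charge, the cyano group and the formyl carbon C7, and C7 is double-bonded to O5. The chain therefore runs C1, N6, C2, C7, O5, and joining its two ends closes a ring. The molecule on the right, `C[N:6]1[CH2:1][O:5][CH:7]=[C:2]1C#N`, has a five-membered ring and carries no formal charges. Its ring runs N6, C1, O5, C7, C2 and back to N6. N6 keeps its methyl group, C2 keeps the cyano group and C7 keeps its hydrogen, while O5 is now bonded to both C1 and C7.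

The step drawn here, read from left to right, is a ring closure of an acyl azomethine ylide to a 4-oxazoline.

Two conventions apply to everything that comes next. The level is B3LYP-D3(BJ)/def2-SVP in the gas phase and the energies are given in electronic energy, unless something else is named; a barrier is counted from the minimum at the reactant end of the path. By bond order is meant the Wiberg bond order in the IAO basis, by charge the IAO charge.

Take the two ends of the chain, C1 and O5. At 1% of the stretch of the path in which the bonds change the electronic energy at B3LYP-D3(BJ)/def2-SVP in the gas phase is 7.8 kcal/mol above the minimum at the reactant end of the path, with C1-O5 at 2.46 Å (bond order 0.15). The path runs in one stage.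

Anyone planning around this molecule wants the cost of the step. How high is the barrier? The climb comes out as a barrier of 11.1 kcal/mol in electronic energy above the minimum at the reactant end of the path at B3LYP-D3(BJ)/def2-SVP in the gas phase, and beside it stands a barrier of 8.6 kcal/mol in electronic energy above the minimum at the reactant end of the path at ωB97M-V/def2-TZVP//B3LYP-D3(BJ)/def2-SVP in the gas phase.

Where does the transition state lie? The transition state lies at 49% of the stretch of the path in which the bonds change, and judged by how far the bond changes have come, the transition state is early. What separates C1 and O5 at that saddle point? At 49% of the stretch of the path in which the bonds change the electronic energy at B3LYP-D3(BJ)/def2-SVP in the gas phase is 11.1 kcal/mol above the minimum at the reactant end of the path, with C1-O5 at 2.01 Å (bond order 0.39). Where along the stretch does C1-O5 reach the middle of its change? C1-O5 reaches half of its change at 61% of the stretch of the path in which the bonds change.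

Look once more at the pair C1 and O5. At 96% of the stretch of the path in which the bonds change the electronic energy at B3LYP-D3(BJ)/def2-SVP in the gas phase is 1.2 kcal/mol above the minimum at the reactant end of the path, with C1-O5 at 1.54 Å (bond order 0.83). The calculation finds a -0.3 kcal/mol reaction energy in electronic energy between the minima at the two ends of the path at B3LYP-D3(BJ)/def2-SVP in the gas phase. This step's reaction energy is better taken from ωB97M-V/def2-TZVP, which on the same geometries gives -7.3 kcal/mol.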